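I begin with what the forecaster could see. It had the two structures, the bonds that change, the level and the medium. It had nothing from the calculation: no energy, no length, no bond order.

I read the drawings for myself. The reactant is `[CH2:3]=[CH:4][CH2:1][O:7][c:10]1cc[cH:9][c:11](-c2ccc(Br)cc2)[cH:8]1`. O7 sits on ring carbon C10 and carries the allyl chain through C1. C1 is joined to C4, and C4 is double-bonded to C3. C8 is the ring carbon between C10 and C11. It bears a hydrogen. C11 carries the bromophenyl group, and C9 is its other ring neighbour.

The product is `[CH2:1]=[CH:4][CH2:3][C@@H:8]1[C:10](=[O:7])C=C[CH:9]=[C:11]1c1ccc(Br)cc1`. C3 is now joined to C8. C1 is now the methylene end of a double bond to C4. O7 is a carbonyl oxygen on C10.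

That fixes the bookkeeping. C8-C3 forms. O7-C1 breaks. C10-O7 rises to a double bond. C1-C4 rises to a double bond. C4-C3 drops to a single bond. In the old ring, C8-C10 drops to a single bond. C11-C8 drops to a single bond. C9-C11 rises to a double bond.

Now I follow the forecaster. The forecaster reasoned that the allyl group would shift from O7 to C8 in one concerted move through a six-membered cycle. The forecaster argued that the step would sacrifice the aromatic ring. That loss should weigh on the barrier. It reasoned that the entropy cost of organizing the chair would add to the electronic barrier. The forecaster judged that the bromophenyl group should matter only mildly. It expected the forming bond to be fairly advanced. It expected the breaking bond to be substantially stretched. The forecaster concluded that the transition state would be central. The forecaster reasoned its way to a figure for the barrier and one for each of the two bonds.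

Now the calculation. I take the geometry ahead of the energy. The saddle point is a chair, with six of the eight labelled atoms in its ring: O7, C1, C4, C3, C8 and C10. C11-C8 and C9-C11 lie outside that ring.

I start with the breaking bond. The calculation begins from O7-C1 at 1.42 Å at the reactant end of the path. From there I move to O7-C1 at 2.11 Å at the transition state. The forecast of 1.97 Å for O7-C1 came out 0.14 Å too short, which counts as a hit.

Now the new bond. Its target is C8-C3 at 1.57 Å at the product end of the path. Then comes C8-C3 at 2.20 Å at the transition state. The forecast of 2.15 Å for C8-C3 came out 0.05 Å too short, which counts as a hit.

Lengths alone leave me short of a measure of progress. I need bond orders too. The bond orders are of Wiberg's kind, in the IAO basis and the charges are IAO charges, at B3LYP-D3(BJ)/def2-SVP. The two bonds that form and break carry a C8-C3 bond order of 0.37 at the transition state and an O7-C1 bond order of 0.30. Around the allyl chain and the carbonyl, the calculation has a C10-O7 bond order of 1.44, a C1-C4 bond order of 1.51 and a C4-C3 bond order of 1.43. The ring carbons contribute a C8-C10 bond order of 1.18, a C11-C8 bond order of 1.22 and a C9-C11 bond order of 1.51.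

I convert the two main bonds into progress. By that count, C8-C3 has made 40% of its change in bond order, while O7-C1 has made 68% of its change in bond order. As for the sequence, along the path O7-C1 changes before C8-C3. I still want one figure for the pair. The two forming and breaking bonds have made 54% of their change in bond order on average at the transition state. Where does that leave the saddle point on the path? The blind forecast that the transition state would be central holds: the saddle point is central. On the path as a whole, the path runs in one stage.

Next the charges, atom by atom, each beside its own starting value. At the oxygen, the calculation pairs a charge of -0.33 e on O7 at the reactant end of the path with a charge of -0.45 e on O7 at the transition state. The allyl end that leaves it shows a charge of -0.04 e on C1 at the reactant end of the path beside a charge of -0.15 e on C1 at the transition state. The allyl end that arrives shows a charge of -0.29 e on C3 at the reactant end of the path beside a charge of -0.20 e on C3 at the transition state. The receiving ring carbon shows a charge of -0.18 e on C8 at the reactant end of the path beside a charge of -0.16 e on C8 at the transition state.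

Now the energy, and I settle its terms. The level is ωB97M-V/def2-TZVP//B3LYP-D3(BJ)/def2-SVP in the gas phase and the energies are given in free energy (low modes after Grimme, 1 atm), unless something else is named; a barrier is counted from the minimum at the reactant end of the path. I take the balance of the step ahead of the climb. The calculation returns a reaction energy of 9.2 kcal/mol in free energy (low modes after Grimme, 1 atm) between the minima at the two ends of the path at ωB97M-V/def2-TZVP//B3LYP-D3(BJ)/def2-SVP in the gas phase. One question remains: how high is the saddle point? The step costs a barrier in free energy (low modes after Grimme, 1 atm) above the minimum at the reactant end of the path at ωB97M-V/def2-TZVP//B3LYP-D3(BJ)/def2-SVP in the gas phase that comes to 38.1 kcal/mol. The blind forecast of 33.5 kcal/mol for the barrier in free energy (low modes after Grimme, 1 atm) above the minimum at the reactant end of the path at ωB97M-V/def2-TZVP//B3LYP-D3(BJ)/def2-SVP in the gas phase came out 4.6 kcal/mol too low.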